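Study notes on one ketene pairing, for later. Start from `O=[C:9]=[CH2:6].FC(F)(F)C=[C:4]=[O:3]>>O=[C:9]1[CH2:6]/[C:4](=C\C(F)(F)F)[O:3]1`. In `O=[C:9]=[CH2:6]` the methylene end is C6, bearing two hydrogens, and C9 is the central carbon, double-bonded to C6 on one side and to an unlabelled oxygen on the other. In `FC(F)(F)C=[C:4]=[O:3]` the central carbon is C4, double-bonded to O3. Next to C4 stands an unlabelled carbon with one hydrogen and the trifluoromethyl group. So that group is attached to the neighbour of C4, and to none of the labelled atoms. Neither ketene carries a formal charge.

Now the right-hand side, `O=[C:9]1[CH2:6]/[C:4](=C\C(F)(F)F)[O:3]1`. It is a four-membered ring. Walking round it: C9 to C6, C6 to C4, C4 to O3, O3 back to C9. Each ketene gives two ring atoms: C9 and C6 from one, C4 and O3 from the other. Every atom of both ketenes is still there, so nothing leaves in this step.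

Reading the connections against the left-hand side gives the changes. C6-C4 forms: the methylene end of the plain ketene ends up on the central carbon of the substituted one. C9-O3 forms as well: the oxygen of the substituted ketene ends up on the central carbon of the plain one. C6-C9 drops to a single bond, and C4-O3 drops to a single bond.

Then what stays. Both hydrogens remain on C6. C9 keeps its unlabelled oxygen as a carbonyl group beside the ring. With that carbonyl oxygen and O3 both on C9, the ring is a lactone. C4 keeps its double bond to the carbon that carries the trifluoromethyl group, and in the product this is an exocyclic double bond.

Each number in a solvent rests on single points at the gas-phase geometries, in electronic energy at B3LYP-D3(BJ)/def2-SVP, and is set against the gas phase; the barrier is counted from the complex of the two partners; up to 0.5 kcal/mol counts as about the same. For this step the calculation finds a barrier of 18.8 kcal/mol in the gas phase. In acetonitrile the conductor-like model lowers the barrier by 7.8 kcal/mol and SMD lowers it by 8.4 kcal/mol. In toluene the conductor-like model lowers the barrier by 4.2 kcal/mol and SMD lowers it by 4.1 kcal/mol. In the conductor-like model the barrier comes out 3.6 kcal/mol lower in acetonitrile than in toluene. By charge is meant the IAO charge. The labelled atoms are the ring atoms of the product as drawn, C9, C6, C4 and O3: C6-C4 and C9-O3 form, C6-C9 drops to a single bond and C4-O3 drops to a single bond. Signs aside, the labelled atoms bear 0.13 e more charge at the transition state than at the reactant end of the path. In every 100 steps computed alike whose labelled atoms bear over 0.10 e more charge, signs aside, at the transition state, acetonitrile in the conductor-like model lowers the barrier in 64, raises it in 15 and leaves it about the same in 21: this step belongs to the 64 with the lower barrier; in SMD acetonitrile lowers this step's barrier.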